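At the reactant end of the path, before any bond has started to change, two separate molecules are present, and the step carries them into one: `C[C:5](=[O:4])[C:9](C(F)(F)F)=[C:2]=[O:3].C[C:8]#[CH:10]>>C[c:5]1[o:4][cH:10][c:8](C)[c:2](=[O:3])[c:9]1C(F)(F)F`.

The step drawn here, read from left to right, is a [4+2] cycloaddition of an alpha-oxoketene with an alkyne to a 4H-pyran-4-one.

What is the molecule with the ketene unit? In `C[C:5](=[O:4])[C:9](C(F)(F)F)=[C:2]=[O:3]`, C5 bears a methyl group and is double-bonded to O4, a ketone oxygen. C5 is joined by a single bond to C9. C9 is double-bonded to C2, and C2 is double-bonded to O3, which makes up the ketene unit. C9 also bears the trifluoromethyl group, so this group stands on the carbon between the ketone carbon and the central ketene carbon.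

What is its partner? The alkyne `C[C:8]#[CH:10]` is propyne. C8 and C10 are joined by a triple bond. C8 bears a methyl group, and C10 bears a hydrogen.

Which new connections appear? Two bonds form. O4-C10 joins the ketone oxygen to the hydrogen-bearing alkyne carbon. C2-C8 joins the central ketene carbon to the methyl-bearing alkyne carbon. Nothing breaks as drawn: every connection present in the two reactants is still there in the product.

What becomes of those existing connections? O4-C5 drops to a single bond. C5-C9 rises to a double bond. C9-C2 drops to a single bond. C10-C8 drops to a double bond. O3 stays on C2 as a carbonyl oxygen, drawn with a double bond in the reactant and in the product.

What does the product look like? The product `C[c:5]1[o:4][cH:10][c:8](C)[c:2](=[O:3])[c:9]1C(F)(F)F` holds a six-membered ring. Going round it, the ring atoms are O4, C10, C8, C2, C9 and C5, and C5 is bonded back to O4.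

What stands on the reacting atoms in that ring? O4 bears no group. C10 keeps its hydrogen and stands next to O4. C8 keeps its methyl group and stands next to the carbonyl carbon C2. C9 keeps the trifluoromethyl group and also stands next to C2. C5 keeps its methyl group and lies between O4 and C9, so the methyl and trifluoromethyl groups sit on neighbouring ring atoms.

A bond's progress is the share made of its change in Wiberg bond order from end to end of the path; the energies, electronic, in the gas phase, at B3LYP-D3(BJ)/def2-SVP, count from the complex of the two partners. This step's barrier is 22.3 kcal/mol and its reaction energy -55.9 kcal/mol. At the saddle point O4-C10 measures 2.19 Å (bond order 0.19) and C2-C8 measures 2.05 Å (bond order 0.36).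

26%: so far, on the mean, the two forming bonds have come at the saddle point; over 102 steps of the class, computed alike, the median is 24%, and the middle eight tenths run from 15% to 27%: this step lies at the upper edge of that span, within a point of its end. Halved at the median of their reaction energies, -58.8 kcal/mol, these steps show a median of 21% at the saddle points of the more downhill half and of 26% in the other half: in this class the bonds have come less far at the saddle points of the more downhill steps; this step is of the less downhill half. Beside two other classes computed alike, from the most downhill on, each with its median reaction energy and the median of how far the bonds have come at its saddle points: this step's own class, 102 steps: -58.8 kcal/mol, 24%; 56 steps of the kind a 1,3-shift of a silyl group from carbon to oxygen: -7.7 kcal/mol, 54%; 159 steps of the kind a loss of dihydrogen from a five-membered ring (a 1,4-elimination across the ring): +9.0 kcal/mol, 47%. In 0 of every 100 steps of this step's class the bond that stands in O4-C10's place is further along at the saddle point than the one in C2-C8's, in 81 the other way round; in 19 the two are level or no call can be made; in this step C2-C8 is the further along. Within 9 points of the median of this step's class: there lie eight of ten or more of its steps, and so much a next step of the class has to allow for; less far the more downhill that next step is.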